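Three bonds have to be made or broken in `CC[C@@H:6](CC(C)C)[C:1](=O)[CH:4]=[N+:8]=[N-:5]>>CC[C@@H:6](CC(C)C)[CH:4]=[C:1]=O.[N:8]#[N:5]`: C6-C4 has to be made, while C6-C1 and C4-N8 have to be broken. The step drawn here, read from left to right, is a Wolff rearrangement.

What are you looking at on the left? The reactant `CC[C@@H:6](CC(C)C)[C:1](=O)[CH:4]=[N+:8]=[N-:5]` is a diazo ketone. Start at C1: it is a carbonyl carbon, it bears the carbonyl oxygen, and it has two carbon neighbours, C6 and C4. What does C6 carry? Its neighbours are one hydrogen, an ethyl group, an isobutyl group and C1, and it is a stereocentre. C4 bears one hydrogen and is drawn with a double bond to N8. N8 carries a formal positive charge and is double-bonded to the terminal N5, which carries a formal negative charge. So the chain you have to follow runs C6, C1, C4, N8, N5.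

And on the right? You find two molecules. The small one is dinitrogen, `[N:8]#[N:5]`: C4-N8 is lost, and N8-N5 rises to a triple bond. The other is the ketene `CC[C@H:6]([CH:4]=[C:1]=O)CC(C)C`. What is new in it? C6 is now bonded to C4 through the new bond C6-C4, and C1-C4 rises to a double bond. C1 now bears two double bonds, one to C4 and one to its oxygen, and C4 bears C6, C1 and its hydrogen.

Geometries from B3LYP-D3(BJ)/def2-SVP; on them electronic energies in the gas phase, barriers from the reactant at its lowest located minimum. This step's barrier is 41.8 kcal/mol at B3LYP-D3(BJ)/def2-SVP and 37.1 kcal/mol at B3LYP-D3(BJ)/def2-TZVP: it moves by -4.7 kcal/mol. Among the 101 steps of its class computed alike the median move is -5.7 kcal/mol; between -6.2 kcal/mol and -4.9 kcal/mol lie eight of ten: this step lies over the upper end of that span. For a next step of this class computed alike: add the class's median to the barrier at B3LYP-D3(BJ)/def2-SVP and allow for 0.8 kcal/mol: in eight of ten or more of these steps the sum lay that near the barrier at B3LYP-D3(BJ)/def2-TZVP. This step's own sum, 36.1 kcal/mol, misses its barrier at B3LYP-D3(BJ)/def2-TZVP by 1.0 kcal/mol: more than the allowance; taken as it is, the barrier at B3LYP-D3(BJ)/def2-SVP misses that at B3LYP-D3(BJ)/def2-TZVP by 4.7 kcal/mol; this step is one of the 101 steps counted.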